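The forecaster reasoned from `CC(C)[Se:6]C.[CH2:8]1[O:1][O:3]1>>CC(C)[Se@:6](C)=[O:1].[CH2:8]=[O:3]` that the selenium lone pair should attack O1 along the axis of the weak oxygen-oxygen bond.

The step drawn here, read from left to right, is an oxidation of a selenide to the selenoxide by a dioxirane. Partner A is `C[Se:6]C(C)C`, which bears Se6, and partner B is `[CH2:8]1[O:1][O:3]1`, which bears O1, O3 and C8. Partner A carries a methyl group and an isopropyl group on selenium. Partner B is a three-membered ring of C8, O1 and O3, with only hydrogens on C8. In the drawn step Se6-O1 forms, O1-O3 breaks and O1-C8 breaks. O3 stays on C8 in the second product, and O3-C8 rises to a double bond.

How high should the climb from the complex be? The forecaster thought of selenium as large, soft and strongly nucleophilic. It reasoned that the methyl and isopropyl groups would release electrons and raise the lone pair. The forecaster judged the parent ring a small oxidant with a very weak oxygen-oxygen bond. It concluded that attack should be easy. The forecaster expected a low barrier from the prereactive complex.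

Where on the path should the transition state lie? The forecaster reasoned that the product side should lie strongly downhill. A selenium-oxygen double bond and a carbonyl would form at the cost of a peroxide ring. It argued that so exothermic a step with so good a nucleophile should have an early transition state.

What should the two ring bonds at O1 look like at that point? The forecaster expected a moderate but real stretch of O1-O3 beyond its normal length. It expected O1-C8 to stay close to its value in the intact ring, since that bond should be cleaved mainly after the oxygen-oxygen rupture.

The calculation takes up the geometry next. Its transition state carries a single imaginary frequency of 152i cm-1. The bond between the two ring oxygens comes up now.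

How far has that bond stretched? The path opens with O1-O3 measuring 1.49 Å at the reactant end of the path and moves on to O1-O3 measuring 1.73 Å at the transition state. The forecast of 1.86 Å for O1-O3 is 0.13 Å longer than the calculated value and counts as a hit.

What of the ring bond from O1 to carbon? The path opens here with O1-C8 measuring 1.38 Å at the reactant end of the path and moves on to O1-C8 measuring 1.39 Å at the transition state. As to this carbon end of the ring, the forecast of 1.47 Å for O1-C8 is 0.08 Å longer than the calculated value and counts as a hit.

How far has selenium come toward O1, and what does the whole change look like in terms of bonding? The incoming oxygen shows Se6-O1 measuring 2.46 Å, and the path closes with Se6-O1 measuring 1.67 Å at the product end of the path. Charges are IAO charges and bond orders are Wiberg bond orders in the IAO basis, at B3LYP-D3(BJ)/def2-SVP. The same structure holds Se6-O1 with a bond order of 0.28 at the transition state, O1-O3 with a bond order of 0.68 and O1-C8 with a bond order of 0.94. Se6-O1 stands at 23% of its change in bond order, and O1-O3 stands at 31% of its change in bond order. O1-C8 stands at 2% of its change in bond order. The three forming and breaking bonds have made 19% of their change in bond order on average. The blind forecast that the transition state would be early holds: the saddle point is early.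

In what sequence do the bonds move? Along the path the bonds change in one stage, and along the path O1-O3 changes before O1-C8. At the transition state, O1-C8 is less advanced than Se6-O1. The motion across the saddle point tells the same tale in its own terms: Se6-O1 makes up 66% of the stretching of the three forming and breaking bonds in the imaginary mode, and O1-O3 makes up 33% of the stretching of the three forming and breaking bonds in the imaginary mode. O1-C8 makes up 1% of the stretching of the three forming and breaking bonds in the imaginary mode.

Where does charge go on the way up? At selenium the path opens with Se6 with a charge of 0.09 e at the reactant end of the path, and next comes Se6 with a charge of 0.31 e at the transition state. At the transferred oxygen the path opens with O1 with a charge of -0.23 e at the reactant end of the path, and next comes O1 with a charge of -0.33 e at the transition state. At the oxygen that stays on carbon the path opens with O3 with a charge of -0.22 e at the reactant end of the path, and next comes O3 with a charge of -0.34 e at the transition state.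

Which pair of frontier orbitals lies closer? The two partners bring the HOMO of partner A at -5.6 eV at B3LYP-D3(BJ)/def2-SVP and the LUMO of partner B at -0.8 eV at B3LYP-D3(BJ)/def2-SVP. The gap from the HOMO of partner B to the LUMO of partner A at B3LYP-D3(BJ)/def2-SVP, 8.2 eV, is larger than the gap from the HOMO of partner A to the LUMO of partner B at B3LYP-D3(BJ)/def2-SVP, 4.8 eV.

What remains is the energy of the step. Unless something else is named, an energy here is an electronic energy at ωB97M-V/def2-TZVP on geometries from B3LYP-D3(BJ)/def2-SVP in the gas phase and a barrier is counted from the complex of the two partners. Between the two ends of the path stands a -39.8 kcal/mol reaction energy in electronic energy between the minima at the two ends of the path at ωB97M-V/def2-TZVP//B3LYP-D3(BJ)/def2-SVP in the gas phase. For the climb itself, one set of structures, the saddle point and the minima on both sides as optimised at B3LYP-D3(BJ)/def2-SVP, gives a barrier in electronic energy above the complex of the two partners in the gas phase of 3.1 kcal/mol at B3LYP-D3(BJ)/def2-SVP, 13.7 kcal/mol at M06-2X/def2-TZVP, 6.0 kcal/mol at PBE0-D3(BJ)/def2-SVP, 10.7 kcal/mol at ωB97X-D/def2-TZVP and 11.6 kcal/mol at ωB97M-V/def2-TZVP. The blind forecast of 9.0 kcal/mol for the barrier in electronic energy above the complex of the two partners at ωB97M-V/def2-TZVP//B3LYP-D3(BJ)/def2-SVP in the gas phase lies 2.6 kcal/mol under the calculated value.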